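What does it cost to close the ring in this step: `c1(nc(NC(c2ccccc2)=O)ccn1)Nc1c(cc(N2CCN(CC2)C)c([c:9]1)N(C(C=C)=O)C[CH:2]=[CH2:4])OC>>N1(CCN(CC1)c1c2[c:9](c(c(OC)c1)Nc1nccc(NC(c3ccccc3)=O)n1)[CH2:4][CH:2]CN2C(=O)C=C)C`?

The drawing shows an attack of an aryl radical on an allyl group that closes a six-membered ring.

A careful reading of the drawing has to come ahead of any number. The reactant carries its radical on C9, a ring carbon. The two neighbours of C9 are also ring carbons: one bears the amide nitrogen, the other the amino nitrogen joined to the pyrimidine. The amide nitrogen carries an acryloyl group and the allyl group. In that allyl group, C4 is the terminal carbon and C2 the internal one. The acryloyl double bond is drawn unchanged on both sides.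

Which bonds change? C4-C9 forms. C4-C2 turns into a single bond, and the product carries its radical on C2.

What has to be known about the alkene in the reactant? The optimised structure shows a C4-C2 distance of 1.32 Å in the path's first minimum.

At the saddle point, how far apart are the two carbons that must bond, and has the alkene bond stretched? The calculation shows C4-C9 at 2.34 Å at the transition state, with C4-C2 measuring 1.34 Å in the transition structure.

What do the same two bonds look like once the ring is closed? That structure has C4-C9 measuring 1.51 Å in the path's last minimum, with C4-C2 measuring 1.49 Å at the path's product end.

Lengths say nothing about cost, and energies must answer the opening question. For those energies, counting starts at the minimum at the start of the path, with gas-phase electronic energy. The source of both geometries and energies is a neural network potential, OrbMol v2.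

How high is the climb? The calculation puts the step at a 9.0 kcal/mol barrier. The barrier is that of a single initial conformer.

And where does the step finish? It comes out with a -35.3 kcal/mol reaction energy from the first minimum to the last. The potential stands in for ωB97M-V/def2-TZVPD.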